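Bonds to make and break, with the atom labels as drawn: `C[Si](C)(C)Oc1cc[c:8](-[c:6]2[n:7][o:5][c:1](=O)[o:2]2)cc1>>C[Si](C)(C)Oc1cc[c:8]([N:7]=[C:6]=[O:2])cc1.O=[C:1]=[O:5]`. As drawn, from left to right, this step is a loss of carbon dioxide from a dioxazolone to an isocyanate (the Lossen type).

The left side is one molecule, an aryl dioxazolone. Its heterocycle is a five-membered ring of two carbons, two oxygens and one nitrogen, and one of the ring carbons bears an exocyclic carbonyl oxygen. The aryl part is a benzene ring with a trimethylsilyloxy group para to the point where the heterocycle is attached. The right side is two molecules: an aryl isocyanate with that para group, and carbon dioxide.

One bond is new on the product side: C8-N7 forms, which puts the isocyanate nitrogen directly on the benzene ring. Three bonds are gone. C8-C6 breaks, which is the link between benzene ring and heterocycle in the reactant. N7-O5 breaks and C1-O2 breaks, and these two cuts divide the heterocycle into a fragment of N7, C6 and O2 and a fragment of C1 and O5. C6-O2 rises to a double bond, and C6 is the isocyanate carbon on the right. O5-C1 rises to a double bond. C1 is the ring carbon with the exocyclic carbonyl oxygen, and that oxygen and O5 are the two oxygens of carbon dioxide.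

Everything here is at B3LYP-D3(BJ)/def2-SVP in the gas phase, the geometries and harmonic frequencies too; for both reaction energies the reactant side's energy is taken off the product side's: a difference between the separate, relaxed molecules of the two sides; the class is one in which one molecule becomes two; 298.15 K, every species an ideal gas at 1 atm. For this step the calculation gives a reaction energy of -38.8 kcal/mol in electronic energy and of -53.0 kcal/mol in free energy: its correction is -14.2 kcal/mol. -12.7 kcal/mol is the entropy term by itself: splitting one molecule into two trades vibration for translation and rotation; zero-point energy and thermal enthalpy make up the other -1.5 kcal/mol of the correction. Across all classes, over 8,144 computed steps in which one molecule becomes two (none larger than 24 non-hydrogen atoms), -15.1 kcal/mol is the median correction, and from -17.1 kcal/mol to -13.3 kcal/mol lie four in five; without a class to go by, the estimate is the electronic reaction energy less 15.1 kcal/mol, give or take 2.0 kcal/mol. That margin comes from the steps counted, most of which lose a small molecule, and does not hold for every class: many steps that split a molecule take off about 18 kcal/mol. Among 256 counted steps of this class the median correction is -14.1 kcal/mol; -14.6 kcal/mol to -13.7 kcal/mol holds four in five; this step lies inside that range. For a further step of the class: take 14.1 kcal/mol off its electronic reaction energy to obtain the one in free energy; margin 0.5 kcal/mol, that range's farthest reach from its median; the margins told here describe the correction's spread, not the reaction energy's accuracy. On this step the coarser rule gives -53.9 kcal/mol against -53.0 kcal/mol computed: 0.9 kcal/mol apart, inside the coarser rule's margin of 2.0 kcal/mol. The class's rule, worked likewise: -38.8 kcal/mol less 14.1 kcal/mol gives -52.9 kcal/mol, 0.1 kcal/mol from the computed -53.0 kcal/mol, inside the class's margin of 0.5 kcal/mol; the nearer estimate is the class's.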